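`CC(C)[C:8]#[N+:9][O-:7].C[C:1]#[C:6]CO>>CC(C)[c:8]1[n:9][o:7][c:6](CO)[c:1]1C`

`CC(C)[C:8]#[N+:9][O-:7].C[C:1]#[C:6]Br>>CC(C)[c:8]1[n:9][o:7][c:6](Br)[c:1]1C`

The two reactions drawn here belong to one class: read from left to right, each is a 1,3-dipolar cycloaddition of a nitrile oxide to an alkyne.

Both reactions start from the same nitrile oxide: C8 carries an isopropyl group and is triple-bonded to the positively charged nitrogen N9, which bears the negatively charged oxygen O7. In both, the partner is an alkyne with a triple bond between C1 and C6 and a methyl group on C1. The same two bonds form in each case, C8-C1 and O7-C6. No bond is drawn as breaking: C8 stays joined to N9, N9 to O7, and C1 to C6. The new bonds close a five-membered ring that runs C8, C1, C6, O7, N9 and back to C8. The one group that is changed sits on C6, an atom that gains a bond in this ring closure. The hydroxymethyl member has a hydroxymethyl group there, attached through its methylene carbon, and the bromo member has a bromine atom bonded directly to C6. Each product is a neutral isoxazole, with the formal charges on N9 and O7 gone, and each keeps its group from the alkyne on C6.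

One set of geometries, from B3LYP-D3(BJ)/def2-SVP, serves both levels; which barrier is the lower is said only for gaps over 1.0 kcal/mol; all barriers here are electronic energies in the gas phase; the two barriers have the same kind of zero: the separated molecules. At B3LYP/def2-SVP the calculation gives 15.6 kcal/mol for the hydroxymethyl member and 20.8 kcal/mol for the bromo member; the hydroxymethyl member's is the lower by 5.2 kcal/mol. For the hydroxymethyl member the barrier at B3LYP-D3(BJ)/def2-SVP is 8.2 kcal/mol, for the bromo member it is 13.9 kcal/mol; the gap is 5.7 kcal/mol, and the lower barrier is the hydroxymethyl member's. The hydroxymethyl member's barrier moves by -7.4 kcal/mol from B3LYP/def2-SVP to B3LYP-D3(BJ)/def2-SVP, the bromo member's by -6.9 kcal/mol; the gap, the bromo member's barrier less the hydroxymethyl member's, goes from +5.2 kcal/mol to +5.7 kcal/mol: a move of 0.5 kcal/mol. Over 182 counted pairs, made of 139 reactions of this class, by size, the median move is 6.2 kcal/mol for a barrier and 0.5 kcal/mol for a gap, and eight gaps of ten move by 1.0 kcal/mol or less; counted over the 102 pairs whose gap is called at B3LYP/def2-SVP: the same order at B3LYP-D3(BJ)/def2-SVP in 87, the other order in none, too close to call in 15; this pair is one of those counted. When a further pair of the class is taken up, take the gap at B3LYP/def2-SVP as the estimate of the gap at B3LYP-D3(BJ)/def2-SVP, usually to within 1.0 kcal/mol; against a gap's 0.5 kcal/mol, a barrier's own median move is 6.2 kcal/mol: twice as much or more; what is counted is what the change of level does to a pair's gap, not the error of either level. This pair's own move of the gap, 0.5 kcal/mol, lies within the 1.0 kcal/mol that covers eight cases of ten; the hydroxymethyl member has the lower barrier at B3LYP/def2-SVP and at B3LYP-D3(BJ)/def2-SVP alike: the order holds.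

How often such an estimate holds was counted on some computed cases of the class; for further cases it may hold less often.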